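Question: how high is the barrier for the addition of the primary hydroxyl group of `CC(O)CC[OH:9]` across the nitrogen-oxygen double bond of `[NH:1]=[O:2]`, and how far does that number differ from level to level?

At the saddle point, N1, O2, H9 and O9 form a ring of four atoms, and every bond that changes lies in this ring. N1-O9 forms, O2-H9 forms and O9-H9 breaks, all in the same step, while N1-O2 drops to a single bond. H9 thus passes from the oxygen of the diol to the oxygen of the partner. The other hydroxyl group of the diol stands unchanged in the product `CC(O)CCONO`.

The saddle point and the minima on both sides were optimised at B3LYP-D3(BJ)/def2-SVP, and every other level here is a single point on those geometries. Two questions are open. What does the level of the geometries give for this step, and what shift comes with each other level?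

Barriers are counted from the separated molecules; unless something else is named they are given in electronic energy, in the gas phase, at B3LYP-D3(BJ)/def2-SVP. For this step the calculation arrives at a barrier in electronic energy above the separated molecules at B3LYP-D3(BJ)/def2-SVP in the gas phase that comes to 39.8 kcal/mol.

Two other levels remain. For this saddle point, another single point yields a barrier in electronic energy above the separated molecules at M06-2X/def2-TZVP//B3LYP-D3(BJ)/def2-SVP in the gas phase that comes to 47.2 kcal/mol. How large is the shift against the level of the geometries? Going from B3LYP-D3(BJ)/def2-SVP to M06-2X/def2-TZVP//B3LYP-D3(BJ)/def2-SVP, in electronic energy in the gas phase, raises the barrier, counted from the separated molecules, by 7.4 kcal/mol.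

The last single point yields a barrier in electronic energy above the separated molecules at ωB97M-V/def2-TZVP//B3LYP-D3(BJ)/def2-SVP in the gas phase that comes to 46.0 kcal/mol. What shift comes with this level? Going from B3LYP-D3(BJ)/def2-SVP to ωB97M-V/def2-TZVP//B3LYP-D3(BJ)/def2-SVP, in electronic energy in the gas phase, raises the barrier, counted from the separated molecules, by 6.2 kcal/mol.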